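Both members share one skeleton, a carbon chain that carries an aldehyde group and a hydroxyl group. The hydrogen member is `O=CCCCO` and the methyl member is `CC(O)CCC=O`. The labelled reaction of the hydrogen member is `C([CH:6]=[O:3])[CH2:5][CH2:8][OH:4]>>[O:4]=[CH2:8].C1[CH:6]([OH:3])[CH2:5]1`. Read from the drawn structures, O4-H4 breaks and O3-H4 forms, while C8-C5 breaks and C5-C6 forms, which closes a three-membered ring and releases a carbonyl fragment. The reacting atoms form a ring of six atoms at the transition state. The varied group sits directly on C8, an atom that gives up its bond to C5 and is the carbonyl carbon of the released fragment. O4 is its neighbour on one side and C5 on the other.

From the structures alone, the forecaster reasoned that C8 would take on carbonyl character as its bond to C5 stretches. It reasoned that a methyl group there should stabilise the emerging carbonyl group and any electron deficiency at that carbon. The forecaster thought that a bond from C5 to a secondary carbon would stretch with greater ease than one to a primary carbon. The methyl member was therefore expected to have the lower barrier.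

On conventions, barriers are counted from the minimum at the reactant end of the path; unless something else is named they are given in electronic energy, in the gas phase, at ωB97M-V/def2-TZVP//B3LYP-D3(BJ)/def2-SVP. For the pair, the calculation gives that the barrier in electronic energy above the minimum at the reactant end of the path at ωB97M-V/def2-TZVP//B3LYP-D3(BJ)/def2-SVP in the gas phase of the methyl member and that of the hydrogen member lie 0.9 kcal/mol apart, which counts as about the same. On the ranking of the two barriers: the blind forecast that the methyl member would have the lower barrier does not hold: the barrier in electronic energy above the minimum at the reactant end of the path at ωB97M-V/def2-TZVP//B3LYP-D3(BJ)/def2-SVP in the gas phase for the hydrogen member, 64.6 kcal/mol, and that for the methyl member, 63.7 kcal/mol, are about the same.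

The transition states can then be examined bond by bond; bond orders are Wiberg bond orders in the IAO basis and charges are IAO charges, at B3LYP-D3(BJ)/def2-SVP. The bond that reaches the substituted carbon comes up at once: the share of its change in bond order that C8-C5 has made at the transition state of the hydrogen member, 55%, and the share of its change in bond order that C5-C8 has made at the transition state of the methyl member, 56%, are about the same. For the ring closure at the other side of C5, the share of its change in bond order that C5-C6 has made at the transition state of the hydrogen member, 50%, and the share of its change in bond order that C6-C5 has made at the transition state of the methyl member, 50%, are about the same. The hydrogen transfer presents a distinction, in that the share of its change in bond order that O4-H4 has made at the transition state of the methyl member, 49%, is smaller than that at the transition state of the hydrogen member, 55%. Likewise, the share of its change in bond order that O3-H4 has made at the transition state of the hydrogen member, 54%, is larger than that at the transition state of the methyl member, 48%. Within each member, C5-C6, O3-H4, C8-C5 and O4-H4 are about equally far along at the transition state of the hydrogen member, and at the transition state of the methyl member, C6-C5, O3-H4 and O4-H4 are about equally far along. As to position along the path, the transition state is central in both members.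

The charges on the reacting atoms come next. At the site of substitution, the charge on C8 at the transition state of the hydrogen member, 0.07 e, is more negative than that at the transition state of the methyl member, 0.21 e. On its two neighbours, the charge on C5 at the transition state of the hydrogen member, -0.31 e, and that at the transition state of the methyl member, -0.32 e, are about the same, and the charge on O4 at the transition state of the hydrogen member, -0.47 e, and that at the transition state of the methyl member, -0.47 e, are about the same. At the aldehyde group, the charge on C6 at the transition state of the hydrogen member, 0.21 e, and that at the transition state of the methyl member, 0.21 e, are about the same, and the charge on O3 at the transition state of the hydrogen member, -0.47 e, and that at the transition state of the methyl member, -0.48 e, are about the same. For the migrating hydrogen, the charge on H4 at the transition state of the hydrogen member, 0.33 e, and that at the transition state of the methyl member, 0.33 e, are about the same.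

There remains the question of where the step leads, and here the calculation gives that the reaction energy in electronic energy between the minima at the two ends of the path at ωB97M-V/def2-TZVP//B3LYP-D3(BJ)/def2-SVP in the gas phase for the hydrogen member, 33.2 kcal/mol, is higher than that for the methyl member, 26.5 kcal/mol.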